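The forecaster saw the structures and no number of the calculation. It knew which bonds change, and it knew nothing of the energies or lengths that came out. The reaction as drawn is `C[c:1]1[cH:3][cH:8]c(=O)o[cH:6]1.CN(C)C(=O)[C:4]#[CH:7]>>CN(C)C(=O)[C:4]1=[CH:7][C@H:6]2OC(=O)[C@@H:8]1[CH:3]=[C:1]2C`.

As drawn, from left to right, this step is a Diels-Alder reaction of a 2-pyrone with an alkyne.

Partner A is `C[c:1]1[cH:3][cH:8]c(=O)o[cH:6]1`, which bears C1, C3, C6 and C8, and partner B is `[CH:7]#[C:4]C(=O)N(C)C`, which bears C4 and C7. Two bonds form, C8-C4 and C6-C7. On the ring, C6 stands next to the ring oxygen and C8 next to the carbonyl carbon, while C1 bears the methyl group. On the alkyne, C7 is the terminal carbon and C4 bears the dimethylamide group. In the drawn product, the ring oxygen and the carbonyl carbon form a bridge across a new six-membered ring.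

How high should the barrier be? The forecaster reasoned that the ring is an electron-poor diene. It argued that this diene would have to give up its ring stabilisation. The alkyne was thought to be only weakly polarised by its amide group. Both points should push the barrier up.

Which bond should be the shorter one at the transition state? The forecaster reasoned that the ring oxygen donates into the ring. It mistakenly thought that this donation would give C6 the larger coefficient, though in the HOMO the donation favours the far end of the diene, C8. It also mistook C8 for the end poorer in electrons because C8 sits next to the carbonyl carbon, though the poorer end is C6. It mistook C7 for the more nucleophilic alkyne carbon because C4 carries the withdrawing group, which in fact makes C7 the electrophilic one. The forecaster concluded that C6 and C7 should pair up, and that C6-C7 should be the shorter bond.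

And where on the path should the transition state lie? The forecaster inferred an early transition state from the long bonds and the partly disrupted ring.

What does the calculation find at the saddle point? The structure carries a single imaginary frequency of 502i cm-1, and the path has a single stage. As for the motion across the saddle, C8-C4 makes up 28% of the stretching of the two forming bonds in the imaginary mode, and C6-C7 makes up 72% of the stretching of the two forming bonds in the imaginary mode. The optimised structure has C8-C4 measuring 2.42 Å at the transition state; the forecast of 2.40 Å for C8-C4 is 0.02 Å shorter than the calculated value and counts as a hit. The other new bond shows C6-C7 measuring 2.06 Å; the forecast of 2.15 Å for C6-C7 is 0.09 Å longer than the calculated value and counts as a hit. The path ends with C8-C4 measuring 1.53 Å at the product end of the path and C6-C7 measuring 1.52 Å.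

How far have the bonds come at this point? Bond orders are Wiberg bond orders in the IAO basis, at B3LYP-D3(BJ)/def2-SVP. The new bonds carry a bond order of 0.24 for C8-C4 at the transition state and a bond order of 0.42 for C6-C7. Within the ring the structure shows a bond order of 1.41 for C3-C1, a bond order of 1.44 for C8-C3 and a bond order of 1.31 for C1-C6. The alkyne carries a bond order of 2.41 for C4-C7. Measured as progress, C8-C4 stands at 25% of its change in bond order, and C6-C7 stands at 42% of its change in bond order. The two forming bonds have made 34% of their change in bond order on average. The blind forecast that the transition state would be early holds: the transition state is early.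

What does it cost to reach this structure? Barriers are counted from the separated molecules; unless something else is named they are given in electronic energy, in the gas phase, at ωB97M-V/def2-TZVP//B3LYP-D3(BJ)/def2-SVP. The electronic distortion energy of partner B at B3LYP-D3(BJ)/def2-SVP in the gas phase, 12.1 kcal/mol, is smaller than that of partner A, 20.2 kcal/mol. The 20.2 kcal/mol of electronic energy to distort partner A, the 12.1 kcal/mol of electronic energy to distort partner B and the electronic interaction energy of -19.0 kcal/mol between them add up to the barrier of 13.3 kcal/mol in electronic energy above the separated molecules at B3LYP-D3(BJ)/def2-SVP in the gas phase. Between the frontier orbitals of the partners, the gap from the HOMO of partner B to the LUMO of partner A at B3LYP-D3(BJ)/def2-SVP, 5.0 eV, is smaller than the gap from the HOMO of partner A to the LUMO of partner B at B3LYP-D3(BJ)/def2-SVP, 5.6 eV. Across the whole step the calculation arrives at a reaction energy of -42.7 kcal/mol in electronic energy between the separate, relaxed molecules of the two sides at ωB97M-V/def2-TZVP//B3LYP-D3(BJ)/def2-SVP in the gas phase. The climb itself comes out as a 17.8 kcal/mol barrier in electronic energy above the separated molecules at ωB97M-V/def2-TZVP//B3LYP-D3(BJ)/def2-SVP in the gas phase. The blind forecast of 26.0 kcal/mol for the barrier in electronic energy above the separated molecules at ωB97M-V/def2-TZVP//B3LYP-D3(BJ)/def2-SVP in the gas phase lies 8.2 kcal/mol over the calculated value.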